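`C[c:1]1[n:8][n:2](Cc2ccccc2)[c:6](=O)[o:9]1`

The bonds to be made and broken carry their labels in the drawn reaction, with C1-O9 and N2-C6 in the ring on the left, and C1-N8 and C6-O9 on both sides: `C[c:1]1[n:8][n:2](Cc2ccccc2)[c:6](=O)[o:9]1>>C[C:1]#[N+:8][N-:2]Cc1ccccc1.O=[C:6]=[O:9]`. The step drawn here, read from left to right, is a loss of carbon dioxide from a 1,3,4-oxadiazol-2(3H)-one to a nitrile imine.

The reactant, `C[c:1]1[n:8][n:2](Cc2ccccc2)[c:6](=O)[o:9]1`, is a ring of five atoms: C1, N8, N2, C6 and O9 in that order around the ring, with O9 closing back onto C1. C1 bears a methyl group and is bonded to N8 and O9 in the ring. N2 stands between N8 and C6 and bears a benzyl group, a methylene linked to a phenyl ring. C6 stands between N2 and O9 and bears a carbonyl oxygen outside the ring. The methyl group and the benzyl group hold no labelled atom, and none of their bonds changes.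

Two bonds break, C1-O9 and N2-C6. Cutting both divides the ring into two fragments: a chain of three atoms, C1, N8 and N2, and a unit of two atoms, C6 and O9. No bond forms between atoms that stand apart in the reactant. The unit of C6 and O9 leaves with the carbonyl oxygen as carbon dioxide, and C6-O9 rises to a double bond. The chain becomes the nitrile imine `C[C:1]#[N+:8][N-:2]Cc1ccccc1`, in which C1-N8 is drawn as a triple bond, C1 bears the methyl group, N8 carries a positive formal charge, and N2 carries a negative formal charge beside its benzyl group.

Counted from the reactant at its lowest located minimum: electronic energies, gas phase, geometries from B3LYP-D3(BJ)/def2-SVP throughout. 53.6 kcal/mol at B3LYP/def2-SVP, 53.3 kcal/mol at B3LYP-D3(BJ)/def2-SVP: this step's barrier moves by -0.3 kcal/mol between the two. Over 35 steps of the class, computed alike, that change has a median of +0.1 kcal/mol; its middle eight tenths run from -0.1 kcal/mol to +0.2 kcal/mol: this step lies under the lower end of that span. Between B3LYP/def2-SVP and B3LYP-D3(BJ)/def2-SVP the class's median move is small, +0.1 kcal/mol: on a next step of this class computed alike it is the allowance that counts: 0.2 kcal/mol around the barrier at B3LYP/def2-SVP with the median added, as in eight of ten or more of these steps. Tried on this step: 53.7 kcal/mol expected, 53.3 kcal/mol found at B3LYP-D3(BJ)/def2-SVP: off by 0.4 kcal/mol, outside the allowance.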